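On the board we write `N[c:4]1[cH:11][nH:3][c:5](=O)[nH:7]1>>[H]/[N:3]=[CH:11]/[C:4](N)=[N:7]\[CH:5]=O`, and we call it the first reaction. We go through its named atoms in turn. C4 is a ring carbon, and it bears the amino group. C11 is the ring carbon next to it and carries one hydrogen. N3 is a ring nitrogen with a hydrogen of its own, placed between C11 and C5. C5 is the carbonyl carbon, held between the two ring nitrogens N3 and N7. N7 leads back to C4 and carries H7, the one hydrogen that moves. The starting molecule `N[c:4]1[cH:11][nH:3][c:5](=O)[nH:7]1` is a five-membered ring of three carbons and two nitrogens, with an amino group on one carbon and a carbonyl oxygen on another.

Now we ask what changes in it. Two bonds break and one forms. N3-C5 breaks, and the ring opens at that place. N7-H7 breaks and C5-H7 forms: the hydrogen passes from the nitrogen to the carbonyl carbon beside it. Along the remaining atoms the drawn bonds rearrange. C4-N7 gains double-bond character, C11-N3 gains double-bond character, and C4-C11 drops to a single bond. What we end with is `[H]/[N:3]=[CH:11]/[C:4](N)=[N:7]\[CH:5]=O`, an open chain. At one end stands N3, now an imine nitrogen that keeps its hydrogen. Then come C11, C4 with its amino group untouched, and N7. At the other end stands C5, which now holds its oxygen and the former H7 and is a formyl group. The formyl group and the two carbon-nitrogen double bonds are new, and the ring is gone. At the saddle point the reacting atoms form a ring of six atoms.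

Beside it we write `C#[C:2][C:10](=O)C/[CH:1]=[CH:14]\N>>C#[C:2][CH:14](N)[CH:1]1C[C:10]1=O`, the second reaction. C2 is the inner carbon of a terminal alkyne and is bonded to C10. C10 is a ketone carbon, placed between C2 and a methylene group that has no label. The methylene group leads on to C1, an alkene carbon with one hydrogen. C14 is the other alkene carbon, and it carries one hydrogen and the amino group. The starting molecule `C#[C:2][C:10](=O)C/[CH:1]=[CH:14]\N` is an open chain.

Here two bonds form and one breaks. C10-C2 breaks and C14-C2 forms: the ethynyl group passes from the ketone carbon to the carbon that bears the amino group. C10-C1 forms and closes a three-membered ring made of C10, the methylene carbon and C1. C14-C1 drops to a single bond. The product `C#[C:2][CH:14](N)[CH:1]1C[C:10]1=O` is a three-membered ring ketone. On C1 it carries a side carbon, C14, which holds the amino group, the ethynyl group and a hydrogen. The small ring is new, and the alkene is gone. At the saddle point the reacting atoms form a ring of four atoms.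

We step back and look at the two drawings side by side. Each molecule has an amino group that stays untouched, and each has a carbonyl carbon among its named atoms. In each, a group leaves one atom and lands on another within the same skeleton. The differences are many. One drawing opens a ring, the other closes one. One has two nitrogens and a hydrogen among its named atoms, the other has carbons alone. One moves a hydrogen to the carbonyl carbon, the other moves an ethynyl group away from it. Reading the two drawings for hydrogen, we note that one or more of the bonds that form or break in the first reaction end at a hydrogen atom, in the second reaction none does; both start from one molecule and end as one.

All barriers here stand at ωB97M-V/def2-TZVP on geometries from B3LYP-D3(BJ)/def2-SVP in the gas phase; each barrier is counted from the minimum at the reactant end of the path. Temperature 298.15 K; zero-point and thermal terms from a frequency calculation at B3LYP-D3(BJ)/def2-SVP. The barrier of the first reaction, kind by kind, in kcal/mol: 74.2 (electronic energy), 70.4 (with zero-point energy), 70.0 (enthalpy), 70.6 (free energy, harmonic, 1 atm), 70.6 (free energy, low modes after Grimme, 1 M). For the second reaction, in kcal/mol: 79.1 in electronic energy, 76.9 with zero-point energy, 76.4 as an enthalpy, 78.3 as a free energy (harmonic, 1 atm), 77.9 as a free energy (low modes after Grimme, 1 M). Moving the standard state from 1 atm to 1 M leaves both free-energy barriers as they are: in each reaction one species goes in and one saddle point comes out. What is left of the last step once the standard state is set aside, 0.0 in the first reaction and -0.4 kcal/mol in the second, is the low modes' treatment after Grimme.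

For the hydrogen transfer with ring opening and the ethynyl transfer with ring closure, zero-point energy shifts the first reaction's barrier by -3.8 and the second reaction's by -2.2 kcal/mol; 1.6 kcal/mol lies between the two steps, and the lower one is the first reaction's. Counting bonds to hydrogen off the drawings gives five in the ring compound and seven in the chain, and the first reaction has five modes above 2,500 cm-1 in the reactant and four at the saddle point; the second has seven and seven; in both the first count equals the number of bonds to hydrogen atoms. N7-H7 is the bond to hydrogen that breaks, and of the two zero-point steps the modes above 2,500 cm-1 give -5.2 in the first reaction and +0.1 kcal/mol in the second, 5.3 kcal/mol apart, the lower in the first reaction; all other modes together give +1.4 in the first and -2.3 kcal/mol in the second. Where a hydrogen transfer stands beside a carbon transfer, the zero-point step is the lower where a hydrogen is among the atoms whose bonds form or break, as in 79 of 100 pairs of this kind. The modes above 2,500 cm-1 are the stretches of the bonds to hydrogen; in the first reaction the one such bond that breaks has no stretch of that kind at the saddle point: it has become the motion over the barrier, which carries no zero-point energy: so the first reaction's barrier with zero-point energy falls. Placed among reactions of its own family, the first reaction's zero-point step, -3.8 kcal/mol, lies between the first and the last tenth of the 268 reactions from one molecule, where a hydrogen goes from nitrogen to carbon: median -3.8, first and last tenth -5.5 and -2.9 kcal/mol. Likewise for the carbon transfer around four atoms, the second reaction's zero-point step, -2.2 kcal/mol, lies between the first and the last tenth of the 2,894 reactions from one molecule with no hydrogen among the atoms whose bonds form or break, whose changing bonds close a ring of four: median -1.9, first and last tenth -3.3 and -0.8 kcal/mol. With ring opening and ring closure side by side, the second reaction's barrier is the higher in both: by 4.9 kcal/mol in electronic energy and by 7.3 kcal/mol in free energy (low modes after Grimme, 1 M), a gap wider by 2.4 kcal/mol.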